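`C[Si](C)(C)C[C:9]1=[CH:4][C@@H:1](C)[C:5](=[O:2])[CH2:6]1`

Two bonds have to break in this step, C1-C5 and C6-C5, and both of them end at the carbonyl carbon C5. The reaction as drawn is `C[Si](C)(C)C[C:9]1=[CH:4][C@@H:1](C)[C:5](=[O:2])[CH2:6]1>>C[Si](C)(C)C[C:9](/[CH:4]=[CH:1]\C)=[CH2:6].[C-:5]#[O+:2]`. As drawn, from left to right, this step is a cheletropic loss of carbon monoxide from a cyclic ketone to a diene.

The reactant is a five-membered ring made of C1, C4, C9, C6 and C5. C5 carries O2 as its carbonyl oxygen. C1 is the ring's stereocentre and bears a methyl group and one hydrogen. C4 bears one hydrogen, and C6 is a methylene carbon between C9 and C5. C9 bears the trimethylsilylmethyl group, a methylene carbon joined to a silicon atom with three methyl groups. The ring double bond joins C4 and C9.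

In the drawn products, C5 and O2 stand apart as carbon monoxide, and C1, C4, C9 and C6 form an open chain of four carbons. Along that chain, C1-C4 rises to a double bond, C9-C6 rises to a double bond, and C4-C9 drops to a single bond; in the carbon monoxide, C5-O2 rises to a triple bond. C6 is now a terminal methylene carbon, C1 keeps its methyl group, and C9 keeps the trimethylsilylmethyl group. No new ring appears in the drawn products.

In the calculation, the level is B3LYP-D3(BJ)/def2-SVP in the gas phase and the energies are given in electronic energy, unless something else is named; a barrier is counted from the minimum at the reactant end of the path. Bond orders are Wiberg bond orders in the IAO basis.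

How long are C1-C5 and C6-C5 at a point on the climb? 27% into the stretch of the path in which the bonds change, the electronic energy at B3LYP-D3(BJ)/def2-SVP in the gas phase stands at 40.8 kcal/mol above the minimum at the reactant end of the path; C1-C5 is 1.83 Å long (bond order 0.75), C6-C5 is 1.90 Å long (0.72).

Where on the path does the transition state lie? The transition state comes at 53% of the stretch of the path in which the bonds change. Judged by how far the bond changes have come, the transition state is central. The path has a single stage.

How high does the energy stand there? The climb comes out as a barrier of 55.2 kcal/mol in electronic energy above the minimum at the reactant end of the path at B3LYP-D3(BJ)/def2-SVP in the gas phase. Beside it stands a barrier of 59.4 kcal/mol in electronic energy above the minimum at the reactant end of the path at ωB97M-V/def2-TZVP//B3LYP-D3(BJ)/def2-SVP in the gas phase.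

How long are C1-C5 and C6-C5 further along the stretch? 98% into the stretch of the path in which the bonds change, the electronic energy at B3LYP-D3(BJ)/def2-SVP in the gas phase stands at 38.7 kcal/mol above the minimum at the reactant end of the path; C1-C5 is 2.61 Å long (bond order 0.06), C6-C5 is 2.66 Å long (0.06). The point at 98% of that stretch is not the path's end: its energy stands 10.4 kcal/mol above the minimum at the product end of the path. The step has a reaction energy in electronic energy between the minima at the two ends of the path at B3LYP-D3(BJ)/def2-SVP in the gas phase that comes to 28.3 kcal/mol.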